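`C[C:4]#[N+:1][O-:2].O=C1CC[CH:8]=[C:9]1Br>>C[C:4]1=[N:1][O:2][C@@H:8]2CCC(=O)[C@:9]12Br`

`C[C:4]#[N+:1][O-:2].C[C:9]1=[CH:8]CCC1=O>>C[C:4]1=[N:1][O:2][C@@H:8]2CCC(=O)[C@:9]12C`

The pair shown is made of two reactions of a single class: from left to right as drawn, a 1,3-dipolar cycloaddition of a nitrile oxide to an alkene each time.

The bromo member and the methyl member start from the same nitrile oxide, whose chain runs from C4 through N1 to O2, with a positive formal charge on N1 and a negative one on O2. Its partner on the left-hand side is in each case a cyclopentenone, a ring of five carbon atoms with a ketone carbonyl, and the ring double bond joins C8 and C9. C9 is bonded directly to the carbonyl carbon. On the right-hand side of each reaction stands one molecule, in which the two left-hand molecules are joined. It has two bonds that the left-hand side lacks: C4-C9 and O2-C8. These close a new ring of five atoms, C4, N1, O2, C8 and C9, fused to the carbocycle along C9-C8. C9-C8 drops to a single bond, C4-N1 is drawn triple on the left and double on the right, and the two formal charges are gone. The one group that is changed is the substituent on C9: a bromine atom in the bromo member, a methyl group in the methyl member. It stands directly on an atom whose bonds change: on the left on a doubly bonded ring carbon, on the right on the carbon whose other neighbours are C4, C8 and the carbonyl carbon.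

The reaction energies compared come from the single level B3LYP-D3(BJ)/def2-SVP, for the gas phase; one definition serves both members: right-hand side less left-hand side, taken between the separate, relaxed molecules of the two sides; the four numbers rest on the structures optimised at B3LYP-D3(BJ)/def2-SVP, on which the harmonic frequencies are computed at the same level; two reaction energies within 1.0 kcal/mol of each other are too close to call; otherwise the more negative one is named as the lower; a molecule's zero-point-corrected energy takes in, beside the electronic energy, the energy that its harmonic vibrations keep at absolute zero.

The reaction energies in electronic energy are -39.8 kcal/mol (the bromo member) and -37.9 kcal/mol (the methyl member): the bromo member is lower in reaction energy by 1.9 kcal/mol.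

For the reaction energy in the zero-point-corrected energy the calculation returns -36.0 kcal/mol for the bromo member and -33.9 kcal/mol for the methyl member: the bromo member is lower in reaction energy by 2.1 kcal/mol.

The difference, the methyl member's reaction energy less the bromo member's, is what a formal exchange would cost or give: the methyl member's reaction forwards together with the bromo member's backwards.

The bromo member's reaction energy shifts by +3.8 kcal/mol between electronic energy and the zero-point-corrected energy; the methyl member's shifts by +4.0 kcal/mol; that takes the difference from +1.9 kcal/mol to +2.1 kcal/mol: a change of 0.2 kcal/mol.

In this class, where 865 pairs of 961 reactions are counted, one reaction energy shifts by 3.8 kcal/mol and a pair's difference by 0.3 kcal/mol (median sizes); in eight pairs out of ten the difference changes by 0.6 kcal/mol at most; for the 624 pairs that can be ranked in electronic energy, the ranking in the zero-point-corrected energy is the same in 595, reversed in none and too close to call in 29; this pair was itself counted.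

Given a further pair from this class, take the difference as it stands in electronic energy and use that value in the zero-point-corrected energy: eight pairs out of ten stay within 0.6 kcal/mol; in 595 of the 624 ranked pairs the lower member stays the same; the 0.3 kcal/mol of a difference compares with 3.8 kcal/mol for a reaction energy on its own: at least double; what is measured is the change of the kind of energy, not the error of the harmonic treatment.

In this pair the difference changes by 0.2 kcal/mol, within the rule's 0.6 kcal/mol; the bromo member stays the lower member, in electronic energy and in the zero-point-corrected energy.

How often such an estimate holds was counted on some computed cases of the class; for further cases it may hold less often.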